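The bonds to make in `C[CH:6]=[N+:1]=[N-:4].CC(=O)[C:3]#[CH:8]>>CC(=O)[C:3]1=[CH:8][N:4]=[N:1][C@H:6]1C` are C6-C3 and N4-C8, and the bonds that have to give up order are C6-N1 and C3-C8. As drawn, from left to right, this step is a 1,3-dipolar cycloaddition of a diazo compound to an alkyne. Take diazoethane to start with. Its reacting chain runs C6, N1, N4. C6 carries a methyl group and one hydrogen and is double-bonded to N1. N1, in the middle, carries the formal plus charge, and N4, at the end of the chain, carries the formal minus charge. The other molecule is a terminal alkyne: C8 carries one hydrogen, and C3 carries an acetyl group. The methyl group on C6 and the acetyl group on C3 stand outside the list of changing bonds. The pairing as drawn joins the carbon end of the diazo compound, C6, to the acetyl-bearing alkyne carbon, C3. It joins the nitrogen end, N4, to the hydrogen-bearing alkyne carbon, C8. At the saddle point the reacting atoms form a ring of five atoms. C6-N1 drops to a single bond. C3-C8, a triple bond in the alkyne, is a double bond in the product. N1-N4 is drawn as a double bond on both sides of the arrow. The product is a neutral ring of five atoms with no formal charges left on N1 or N4. C6 now has four single bonds, to N1, C3, the methyl group and its hydrogen, and it is drawn as a stereocentre. Barriers from the separated molecules, in electronic energy, in the gas phase, on geometries optimised at B3LYP-D3(BJ)/def2-SVP. From M06-2X/def2-TZVP to ωB97M-V/def2-TZVP this step's barrier goes from 10.1 kcal/mol to 9.0 kcal/mol: by -1.1 kcal/mol. For that change the class's median is -1.9 kcal/mol over 226 steps computed alike; eight of ten lie between -2.4 kcal/mol and -1.4 kcal/mol; this step lies over the upper end of that span. Add the class's median to a barrier at M06-2X/def2-TZVP: in eight of ten or more of these steps the sum lay within 0.5 kcal/mol of the barrier at ωB97M-V/def2-TZVP; on a next step of the class allow for as much. This step's own sum, 8.2 kcal/mol, misses its barrier at ωB97M-V/def2-TZVP by 0.8 kcal/mol: more than the allowance.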